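Student: If somebody sees only the two drawn structures of this rearrangement, how high a barrier and what kind of transition state can be read from them, and how does that compare with the calculation?

Tutor: Begin with what the forecaster had in hand. It saw the reactant `C[c:2]1o[nH:7][c:5](=[O:1])[c:4]1C`, the product `C[C:2]1([C:4](C)=[C:5]=[O:1])O[NH:7]1`, the list of bonds that change, and the level and medium. It saw no energy, no length and no bond order. The drawings themselves say a good deal. The reactant is a five-membered ring that holds the ring oxygen, N7, C5, C4 and C2, with O1 attached to C5 and a methyl group on each of C2 and C4. In the product N7 sits in a three-membered ring with C2 and the ring oxygen, and C4, C5 and O1 stand outside that ring as a ketene arm. To get there, N7-C2 forms and N7-C5 breaks.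

From this the forecaster reasoned that a delocalized five-membered ring is given up for a small ring with two heteroatoms plus a cumulated ketene. It thought that both parts of this trade are costly, so the step should run strongly upward in energy and the barrier should be very high. The forecaster argued that N7-C5 is partly double in the reactant, so stretching it should cost a great deal before N7-C2 could give anything back. It pictured the nitrogen as roughly bridging C2 and C5 on the way over. The forecaster concluded that the transition state should look like the product, since the product was expected to lie well above the reactant. The new bond was expected to be somewhat beyond a normal single bond, and the old one was expected to be stretched past its starting length yet still partly intact.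

Now the geometry of the saddle point. For reference, the optimised structures have N7-C2 at 1.44 Å at the product end of the path, and the forming bond is found with N7-C2 at 1.93 Å at the transition state. On this distance, the forecast of 1.78 Å for N7-C2 came out 0.15 Å too short, which counts as a hit. The bond that is given up starts with N7-C5 at 1.41 Å at the reactant end of the path, and at the top of the path the calculation finds N7-C5 at 2.41 Å at the transition state. The forecast of 2.05 Å for N7-C5 came out 0.36 Å too short.

How far has each bond come? A word on the measures: the charges are IAO charges and the bond orders are of Wiberg's kind, in the IAO basis, at B3LYP-D3(BJ)/def2-SVP. By these measures N7-C2 stands at 46% of its change in bond order at the transition state, while N7-C5 stands at 85% of its change in bond order. Over both bonds, the two forming and breaking bonds have made 65% of their change in bond order on average. As to where the saddle point lies along the path, the blind forecast that the transition state would be late holds: the transition state is late.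

That leaves the energies, and their convention comes in here: barriers are counted from the minimum at the reactant end of the path; unless something else is named they are given in electronic energy, in the gas phase, at ωB97M-V/def2-TZVP//B3LYP-D3(BJ)/def2-SVP. The step as a whole comes with a 45.7 kcal/mol reaction energy in electronic energy between the minima at the two ends of the path at ωB97M-V/def2-TZVP//B3LYP-D3(BJ)/def2-SVP in the gas phase. The climb to the saddle point is a barrier of 87.1 kcal/mol in electronic energy above the minimum at the reactant end of the path at ωB97M-V/def2-TZVP//B3LYP-D3(BJ)/def2-SVP in the gas phase. For the height of that climb, the blind forecast of 55.0 kcal/mol for the barrier in electronic energy above the minimum at the reactant end of the path at ωB97M-V/def2-TZVP//B3LYP-D3(BJ)/def2-SVP in the gas phase came out 32.1 kcal/mol too low.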